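How high is the barrier in this step, and what does its transition state look like?

Good question, and the fair way to answer it is to start where a forecaster started. That forecaster had the structures, the list of bonds that change, and the question itself. It had no energy, no distance and no bond order from the calculation. So let us read the same drawing together. The step as drawn is `COC[N+:9]([B-:1](C)(C)[CH2:6][CH:8]=[CH2:2])=[CH2:7]>>COC[N:9]([B:1](C)C)[CH2:7][CH2:2][CH:8]=[CH2:6]`.

As drawn, from left to right, this step is a transfer of the allyl group from boron to the imine carbon within the adduct of an allylborane with an imine, over a ring of six, giving an aminoborane.

Take the left side atom by atom. B1 carries two methyl groups and the allyl chain, which is attached through C6 and runs on to C8 and C2, with the double bond between C8 and C2. B1 is also bonded to N9, and this pair carries the formal charges: minus on B1, plus on N9. N9 bears the methoxymethyl group and is double-bonded to C7. Now the right side. C2-C7 forms and C6-B1 breaks. C8-C6 rises to a double bond, C2-C8 drops to a single bond, and N9-C7 drops to a single bond. The formal charges are gone. B1 keeps its two methyl groups and its bond to N9, and C7 now carries the chain through C2, C8 and C6. Follow B1, C6, C8, C2, C7 and N9 round and you have the ring of six.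

What would someone expect from that alone? The forecaster reasoned that C7 should be strongly electrophilic. It reasoned that the allyl group on boron should be a good nucleophile. The forecaster judged that this electronic match should make the step easy. It also expected the transition state to come early on the path. At that point C2-C7 should still be long, and C6-B1 should be stretched only slightly. The forecaster reasoned that boron should let the allyl group go readily once the new carbon-carbon bond started to form.

Now let us see what the calculation has to say, and one convention comes with it: what follows is electronic energy at B3LYP-D3(BJ)/def2-TZVP on geometries from B3LYP-D3(BJ)/def2-SVP in the gas phase wherever nothing else is named, with each barrier counted from the minimum at the reactant end of the path. Start with the step as a whole, which has a reaction energy in electronic energy between the minima at the two ends of the path at B3LYP-D3(BJ)/def2-TZVP//B3LYP-D3(BJ)/def2-SVP in the gas phase that comes to -28.6 kcal/mol. For the route between those ends, the path runs in one stage. That leaves the question you asked, and the climb comes out as a 4.0 kcal/mol barrier in electronic energy above the minimum at the reactant end of the path at B3LYP-D3(BJ)/def2-TZVP//B3LYP-D3(BJ)/def2-SVP in the gas phase. The blind forecast of 12.0 kcal/mol for the barrier in electronic energy above the minimum at the reactant end of the path at B3LYP-D3(BJ)/def2-TZVP//B3LYP-D3(BJ)/def2-SVP in the gas phase lies 8.0 kcal/mol over the calculated value.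

Next comes the geometry of the ring, where the six reacting atoms lie roughly as in the chair form of cyclohexane at the saddle point. The optimised structure has C2-C7 at 2.20 Å at the transition state. The forecast of 2.30 Å for C2-C7 is 0.10 Å longer than the calculated value and counts as a hit. The path ends with C2-C7 at 1.54 Å at the product end of the path. Turn now to the bond that breaks: the path starts with C6-B1 at 1.69 Å at the reactant end of the path, and then comes C6-B1 at 1.83 Å at the transition state. The forecast of 1.85 Å for C6-B1 is 0.02 Å longer than the calculated value and counts as a hit.

A second convention belongs here: by bond order is meant the Wiberg bond order in the IAO basis, by charge the IAO charge, at B3LYP-D3(BJ)/def2-SVP. With that in hand, look at the two bonds in question, where the calculation shows a bond order of 0.36 for C2-C7 at the transition state and a bond order of 0.63 for C6-B1. The neighbouring ring bonds carry a bond order of 1.27 for C8-C6, a bond order of 1.55 for C2-C8 and a bond order of 1.48 for N9-C7. The link between boron and nitrogen has a bond order of 0.90 for B1-N9. How far have the two main bonds come? C2-C7 has covered 32% of the way to its product bond order, and C6-B1 has covered 24% of the way to its product bond order. On average the two forming and breaking bonds stand at 28% of their change in bond order, with a synchronicity of 0.86 at the transition state. The blind forecast that the transition state would be early holds: this is an early transition state.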